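Which bonds have to be made and which broken in `COC(=O)C[N+:4](=[CH2:1])[O-:9].[CH:5]#[CH:2]>>COC(=O)C[N:4]1[CH2:1][CH:5]=[CH:2][O:9]1`?

As drawn, from left to right, this step is a 1,3-dipolar cycloaddition of a nitrone to an alkyne.

Two bonds have to be made: C1-C5, between the methylene carbon of the nitrone and one acetylene carbon, and O9-C2, between the nitrone oxygen and the other acetylene carbon. No bond has to be broken outright. C1-N4, a double bond in the nitrone, drops to a single bond, and C5-C2, a triple bond in acetylene, is a double bond in the product. Now look at what sits at these atoms. C1 carries two hydrogens and is bonded to N4, which bears the formal positive charge. O9, also bonded to N4, bears the formal negative charge. The third substituent on N4 is a methylene carbon bearing a methyl ester group. C5 and C2 each carry one hydrogen and nothing else beyond each other. The product `COC(=O)C[N:4]1[CH2:1][CH:5]=[CH:2][O:9]1` carries no formal charge and has a ring of five atoms: N4, C1, C5, C2 and O9.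

The zero of every barrier is the separated molecules; one level serves throughout, B3LYP-D3(BJ)/def2-SVP, and the energies are electronic; every structure stays as optimised in the gas phase; a solvent model changes the energy alone. This step has a barrier of 6.1 kcal/mol in the gas phase and one of 10.4 kcal/mol in a conductor-like polarizable continuum model of acetonitrile, a shift of +4.3 kcal/mol with the change of medium. With 473 steps of this class counted, eight of ten shifts lie from +2.3 kcal/mol to +5.1 kcal/mol, around a median of +3.8 kcal/mol; this step is one of the counted; it lies within that span. When a further step of the class is taken up, add 3.8 kcal/mol to its barrier in the gas phase to estimate the one in the conductor-like model of acetonitrile; the margin that goes with the estimate is 1.5 kcal/mol (so far does the span reach from its median); the margin is as wide as the shift scatters in the class and says nothing of a model's accuracy. With this step's own numbers the rule reads 6.1 kcal/mol plus 3.8 kcal/mol, or 9.9 kcal/mol; in the conductor-like model of acetonitrile the calculation finds 10.4 kcal/mol, a distance of 0.5 kcal/mol, inside the margin; without the 3.8 kcal/mol of the rule the gap is 4.3 kcal/mol.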